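How far along its path does the saddle point of this step lie, and where does that put it among steps of its own kind?

Let us go slowly, and begin with the groups as drawn in `C[O:6][C:9][CH2:7]c1ccco1>>C[O:6]/[CH:9]=[CH:7]\c1ccco1`. On the carbon C9 sits a methoxy group, attached through its oxygen O6, and C9 has just two neighbours in the reactant: O6 and C7. Next to it stands C7, a methylene carbon with two hydrogens, one of them named H7, and C7 also carries a furan ring. That ring is joined to C7 through the ring carbon next to the furan oxygen. The furan is a ring of five atoms, four carbons and one oxygen.

As drawn, from left to right, this step is a 1,2-shift of hydrogen in a singlet carbene.

Now follow the atoms from left to right. C9 is the carbene carbon of the reactant `C[O:6][C:9][CH2:7]c1ccco1`: it carries two bonds and no hydrogen. The hydrogen that moves is H7. H7-C7 breaks and H7-C9 forms, so H7 ends on the neighbouring carbon. Between those same two carbons, C7-C9 rises to a double bond. The product `C[O:6]/[CH:9]=[CH:7]\c1ccco1` is an alkene: C9 now bears O6 and the former H7, and C7 bears the furan ring and its remaining hydrogen.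

It helps to count neighbours on both sides. C7 has four in the reactant and three in the product, while C9 has two in the reactant and three in the product. O6 stays on C9 and keeps its methyl group, and the methyl group and the furan ring carry no changing bond. One bond forms and one breaks, and both of them end at H7. Those two bonds are the ones to watch along the path. So where between C7 and C9 does H7 stand at the saddle point, and how does this step compare with others of its class?

At B3LYP-D3(BJ)/def2-SVP in the gas phase: electronic energies, counted from the minimum at the reactant end of the path; a bond's progress is the share made of its change in Wiberg bond order between the path's two ends. The step has a barrier of 16.6 kcal/mol and a reaction energy of -48.9 kcal/mol. The saddle point in numbers: H7-C9 1.35 Å (bond order 0.44) and H7-C7 1.33 Å (bond order 0.45). The 74 steps of its class, computed alike, have a median of 48% for how far the two forming and breaking bonds have come at the saddle point, and eight of ten lie between 38% and 52%; here it is 47% on the mean: this step lies inside that span. Up to a reaction energy of -53.6 kcal/mol, their median, these steps make up the more downhill half, with saddle points at a median of 44%; the other half at 51%: in this class the bonds have come less far at the saddle points of the more downhill steps; this step is of the less downhill half. Three classes, computed alike and ordered by their median reaction energies, each with that median and, behind it, the median of how far the bonds have come at its saddle points: this step's class, 74 steps: -53.6 kcal/mol, 48%; a Claisen-type [3,3]-sigmatropic rearrangement of an allyl vinyl or allyl aryl ether, sulfide or amine, 2,118 steps: -16.3 kcal/mol, 44%; a loss of carbon dioxide from a 1,3,4-oxathiazol-2-one to a nitrile sulfide, 144 steps: +8.4 kcal/mol, 62%. On a next step of this step's class allow for 10 points to either side of the class's median: eight of ten or more of its steps lie within that; less far the more downhill that next step is.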